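How far along its path does the saddle point of this step lie, and where does that place the step among others of its class?

At the reactant end of the path, before any bond has started to change, the two molecules stand as on the left of this reaction: `COC(=O)[N-:3]/[N+:6](C)=[N:5]/C.[CH2:8]=[CH2:9]>>COC(=O)[N:3]1[N:6](C)[N:5](C)[CH2:8][CH2:9]1`. The step drawn here, read from left to right, is a 1,3-dipolar cycloaddition of an azimine to an alkene.

The azimine is an open chain of three nitrogens, N3, N6 and N5. N3, at one end of the chain, carries a formal negative charge and bears a methoxycarbonyl group, whose carbonyl carbon is bonded directly to it. N6, the central atom, carries a formal positive charge and bears a methyl group. N5, at the other end of the chain, also bears a methyl group. The drawing joins N5 to N6 by a double bond and N3 to N6 by a single bond. The alkene is ethene itself: C8 and C9 are two methylene ends joined by a double bond, and each carries only its two hydrogens.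

Two bonds form, each between an end of the chain and a carbon of the alkene. N5-C8 joins the nitrogen with the methyl group to one methylene end, and N3-C9 joins the nitrogen with the methoxycarbonyl group to the other. N5-N6 drops to a single bond, and C8-C9 drops to a single bond. At the saddle point the reacting atoms, N3, N6, N5, C8 and C9, form a ring of five atoms.

The product is a saturated ring of five atoms, in which three nitrogens stand in a row and two methylene carbons complete the loop. All three nitrogens are drawn neutral there. The groups stay on the atoms that bore them in the azimine: the methoxycarbonyl group on N3, and one methyl group each on N6 and N5.

Counted from the complex of the two partners, the energies are electronic, at B3LYP-D3(BJ)/def2-SVP in the gas phase; how far a bond has come is measured by the share made of its change in Wiberg bond order from end to end of the path. 11.7 kcal/mol up to the saddle point, -34.7 kcal/mol from end to end of the path. The saddle point in numbers: N5-C8 2.16 Å (bond order 0.36) and N3-C9 2.18 Å (bond order 0.33). There the two forming bonds have come 35% of their way on the mean; in its class, 45 steps computed alike, the median is 39% and eight of ten lie between 35% and 41%: this step lies at the lower edge of that span. Of these steps the half with a reaction energy of -26.9 kcal/mol or under has its saddle points at a median of 38%, the other half at 40%: in this class the bonds have come less far at the saddle points of the more downhill steps; this step is of the more downhill half. Its class beside two others computed alike, in the order of their median reaction energies; each gives that median and the median of how far the bonds have come at the saddle points: a 1,3-dipolar cycloaddition of an azide to an alkyne, 145 steps: -66.6 kcal/mol, 22%; this step's class, 45 steps: -26.9 kcal/mol, 39%; a loss of dihydrogen from a cyclohexa-1,4-diene to an arene, 45 steps: -3.4 kcal/mol, 47%.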